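A: The starting structure, `C[C@@H:5]1[CH:6]=[C:9](C(F)(F)F)[CH2:1][C:7](=O)[O:8]1`, is a six-membered ring with an ester group built into it. C5 carries a methyl group and is bonded to the ring oxygen O8. C6 stands next to C5 and is double-bonded to C9, and C9 carries the trifluoromethyl group. C1 is a methylene between C9 and the carbonyl carbon C7.

B: What has to change?

A: Two bonds break, C1-C7 and C5-O8. C7 and O8 leave as carbon dioxide, and C5, C6, C9 and C1 stay behind as a diene. C1-C9 rises to a double bond, C6-C5 rises to a double bond, C7-O8 rises to a double bond, and C9-C6 drops to a single bond. The diene keeps the trifluoromethyl group on C9, with the methyl group on C5 at one end and the methylene C1 at the other.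

B: Then where is the fork?

A: The same bonds change on both paths. The paths go by the geometry of the new alkene: `C[C@@H:5]1[CH:6]=[C:9](C(F)(F)F)[CH2:1][C:7](=O)[O:8]1>>C/[CH:5]=[CH:6]\[C:9](C(F)(F)F)=[CH2:1].O=[C:7]=[O:8]` is the Z-alkene path, and `C[C@@H:5]1[CH:6]=[C:9](C(F)(F)F)[CH2:1][C:7](=O)[O:8]1>>C/[CH:5]=[CH:6]/[C:9](C(F)(F)F)=[CH2:1].O=[C:7]=[O:8]` is the E-alkene path.

B: What would one guess from the structures alone?

A: The forecaster pictured the nascent diene held in a cisoid arrangement at the transition state. The forecaster reasoned that the methyl group on C5 would be committed to one of two orientations. A methyl group pointing inward, toward C1, should give the Z-alkene, and one pointing outward should give the E-alkene. The inward methyl group would run into the inner hydrogen on C1 across the diene. The outward one would face only the departing carbon dioxide. The forecaster judged that the trifluoromethyl group on C9 would not tell the paths apart. The forecaster argued that O8 and C7 would behave identically on both paths. The forecaster reasoned that the difference would come down to an inside methyl group against an outside one. The forecaster expected that the E-alkene path would have the lower barrier, and it guessed a size for the gap from that methyl group alone.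

B: Now the energies.

A: Energies are given in electronic energy at ωB97M-V/def2-TZVP//B3LYP-D3(BJ)/def2-SVP in the gas phase, unless something else is named, and a barrier is counted from the reactant at its lowest located minimum. Concerning the order of the two barriers, the blind forecast that the E-alkene path would have the lower barrier holds: the barrier in electronic energy above the reactant at its lowest located minimum at ωB97M-V/def2-TZVP//B3LYP-D3(BJ)/def2-SVP in the gas phase on the E-alkene path, 45.0 kcal/mol, is lower than that on the Z-alkene path, 52.7 kcal/mol. The blind forecast of 3.5 kcal/mol for the gap by which the E-alkene path would lie below the other, both barriers taken in electronic energy above the reactant at its lowest located minimum at ωB97M-V/def2-TZVP//B3LYP-D3(BJ)/def2-SVP in the gas phase, came out 4.2 kcal/mol too small.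

B: So where does the comparison of the two paths stand?

A: The E-alkene path is favoured over the Z-alkene path, of the paths computed, and the barrier in electronic energy above the reactant at its lowest located minimum at ωB97M-V/def2-TZVP//B3LYP-D3(BJ)/def2-SVP in the gas phase of the Z-alkene path lies 7.7 kcal/mol above that of the E-alkene path.

B: Both paths break C1-C7 and C5-O8 in the same step. Where on the path does the saddle point lie?

A: The charges are IAO charges and the bond orders are of Wiberg's kind, in the IAO basis, at B3LYP-D3(BJ)/def2-SVP. On its position, the transition state is central in both paths.

B: Which of the two breaking bonds has come further on the Z-alkene path?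

A: At the Z-alkene transition state, C5-O8 is further along than C1-C7.

B: And on the E-alkene path?

A: C5-O8 is further along than C1-C7 at the E-alkene transition state.

B: Do the two saddle points part company in the charges on the reacting atoms, or in the shares of bond change?

A: Set side by side, the two paths are about the same in the share of its change in bond order that C1-C7 has made, the share of its change in bond order that C5-O8 has made, the charge on C1, the charge on C5, the charge on O8 and the charge on C7, all at the transition state.

B: What about the products, each diene apart from its carbon dioxide?

A: For the two dienes with carbon dioxide, the reaction energy in electronic energy between the separate, relaxed molecules of the two sides at ωB97M-V/def2-TZVP//B3LYP-D3(BJ)/def2-SVP in the gas phase on the Z-alkene path, 5.6 kcal/mol, is higher than that on the E-alkene path, 3.4 kcal/mol.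

B: And the barriers from the method that produced the geometries?

A: There, the barrier in electronic energy above the reactant at its lowest located minimum at B3LYP-D3(BJ)/def2-SVP in the gas phase on the E-alkene path, 38.8 kcal/mol, is lower than that on the Z-alkene path, 45.9 kcal/mol.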